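`[Cl:8][C:9][Cl:1].FC(F)C[C:5]#[CH:7]`

Two chlorine atoms sit on C9, and nothing else is bonded to that carbon. C5 and C7 are the two carbons of the triple bond in `[CH:7]#[C:5]CC(F)F`. C7 is the terminal end and carries a hydrogen. C5 carries a methylene group, and that group leads on to a carbon bearing two fluorine atoms. The other partner is `[Cl:8][C:9][Cl:1]`. The bonds C9-C7 and C9-C5 form. The product as drawn, `FC(F)CC1=CC1(Cl)Cl`, holds a three-membered ring.

The step drawn here, read from left to right, is an addition of a singlet carbene to an alkyne (a cyclopropene forms).

How high should the climb be? The forecaster reasoned that C9 would remain an electrophile, with a filled lone pair and an empty orbital. It reasoned that the chlorines would donate into that empty orbital and calm the carbene. The forecaster argued that a triple bond would be a poorer partner than a double bond for such a carbene. It thought that closing a ring around a double bond would also cost energy. The forecaster assumed that the fluorinated chain on C5 would thin the electron density of the triple bond slightly. The forecaster concluded that a real barrier would stand above the complex of the two partners.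

Which new bond should advance ahead of the other? The forecaster reasoned that the carbene would favour the alkyl-bearing C5, since positive character would be better carried there, but this runs the usual rule backwards: an electrophile that bonds first to C5 leaves the positive character on C7. The bond C9-C5 was expected to advance ahead of C9-C7.

Where should the transition state lie, and how many stages should the path have? The forecaster judged that a calmed carbene and a weak partner would place the transition state centrally, with both new bonds partly formed. It expected no intermediate and pictured a single stage through one transition state.

Now to the calculation. The level is B3LYP-D3(BJ)/def2-SVP in the gas phase and the energies are given in electronic energy, unless something else is named; a barrier is counted from the complex of the two partners. Bond orders are Wiberg bond orders in the IAO basis.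

How far from C5 and C7 does C9 stand at the foot of the climb? 1% into the stretch of the path in which the bonds change, the electronic energy at B3LYP-D3(BJ)/def2-SVP in the gas phase stands at 1.3 kcal/mol above the complex of the two partners; C9-C7 is 2.86 Å long (bond order 0.08), C9-C5 is 2.61 Å long (0.07).

How high is the summit? The climb to the transition state comes out as a 3.9 kcal/mol barrier in electronic energy above the complex of the two partners at B3LYP-D3(BJ)/def2-SVP in the gas phase. Beside it stands a 7.6 kcal/mol barrier in electronic energy above the complex of the two partners at ωB97M-V/def2-TZVP//B3LYP-D3(BJ)/def2-SVP in the gas phase. The blind forecast of 10.0 kcal/mol for the barrier in electronic energy above the complex of the two partners at B3LYP-D3(BJ)/def2-SVP in the gas phase was 6.1 kcal/mol too high.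

Where on the path does this summit stand? The transition state comes at 31% of the stretch of the path in which the bonds change. The blind forecast that the transition state would be central does not hold: judged by how far the bond changes have come, the transition state is early.

Do the two new bonds keep pace with each other? At the transition state, C9-C5 and C9-C7 are about equally far along. Each new bond also has its own midpoint of change along the path. C9-C5 reaches half of its change at 42% of the stretch of the path in which the bonds change, and C9-C7 reaches half of its change at 48% of that stretch. Regarding the sequence of the two bonds, the blind forecast that C9-C5 would change before C9-C7 along the path has the numbers leaning in its favour: they put C9-C5 ahead, though not by enough on every measure for a firm call.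

What do the two new bonds look like once the summit lies behind? 52% into the stretch of the path in which the bonds change, the electronic energy at B3LYP-D3(BJ)/def2-SVP in the gas phase stands at 3.0 kcal/mol below the complex of the two partners; C9-C7 is 2.36 Å long (bond order 0.58), C9-C5 is 1.74 Å long (0.71). At 52% of that stretch the path is not yet at its end: the energy there lies 62.9 kcal/mol above the minimum at the product end of the path. The calculation gives a reaction energy of -65.9 kcal/mol in electronic energy between the minima at the two ends of the path at B3LYP-D3(BJ)/def2-SVP in the gas phase.

Does the path pause anywhere on its way? The blind forecast that the path would run in one stage holds: the path has a single stage.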